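`CS[C@@]1(C)C[C@@H:1]2[N:5]=[N:3][C@@:4]1(C)[N:6]=[N:7]2>>CS[C@@]1(C)C[CH:1]=[N:5][N:3]=[C:4]1C.[N:7]#[N:6]`

`CC1(C)C[C@H:1]2[N:5]=[N:3][C@:4]1(C)[N:6]=[N:7]2>>CC1(C)C[CH:1]=[N:5][N:3]=[C:4]1C.[N:7]#[N:6]`

Taken from left to right as drawn, each of the two reactions is a retro-Diels-Alder loss of dinitrogen from the bridged adduct of an azine and an alkene or allene.

The single change between the two structures is one group on one ring carbon: the methylthio member carries a methylthio group at the position where the methyl member carries a methyl group. On the left-hand side of each reaction stands a bicyclic adduct with two bridgehead carbons, C1, which bears a hydrogen, and C4, which bears a methyl group. Three bridges join them: N5-N3, drawn as a double bond; N6-N7, also drawn as a double bond; and a two-carbon bridge made of a methylene and a quaternary carbon. The right-hand side of each reaction holds dinitrogen and a single six-membered ring with two adjacent nitrogens. Two bonds of the adduct are gone, C4-N6 and N7-C1. N6-N7 rises to a triple bond, and these two atoms leave as dinitrogen. C4-N3 rises to a double bond, as does C1-N5, and N5-N3 drops to a single bond. The changed group sits on the quaternary carbon on both sides of each reaction. That carbon is bonded directly to C4, and the methylene separates it from C1, so the group stands next to C4.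

One definition serves both members: right-hand side less left-hand side, taken between the separate, relaxed molecules of the two sides; structures are not part of the comparison: reactants and products are those optimised at B3LYP-D3(BJ)/def2-SVP for both levels; lower means further towards the negative; at 1.0 kcal/mol or less apart, two reaction energies are too close to call; gas phase and electronic energy are common to the four reaction energies. The methylthio member has a reaction energy of -39.9 kcal/mol at B3LYP/def2-SVP, the methyl member one of -38.1 kcal/mol: a difference of 1.8 kcal/mol, and the methylthio member lies lower. The methylthio member's reaction energy at B3LYP-D3(BJ)/def2-SVP amounts to -34.5 kcal/mol, the methyl member's to -32.6 kcal/mol, so that the methylthio member lies 1.9 kcal/mol lower. Subtracting the methylthio member's reaction energy from the methyl member's gives the energy of a formal exchange: the methyl member's reaction forwards, the methylthio member's backwards. The shifts from B3LYP/def2-SVP to B3LYP-D3(BJ)/def2-SVP are +5.4 kcal/mol (the methylthio member) and +5.5 kcal/mol (the methyl member); the difference reads +1.8 kcal/mol at B3LYP/def2-SVP and +1.9 kcal/mol at B3LYP-D3(BJ)/def2-SVP and so changes by 0.1 kcal/mol. Within the class (416 counted pairs from 385 reactions), the median sizes are 5.3 kcal/mol for the shift of a reaction energy and 0.3 kcal/mol for the change of a difference; in eight pairs out of ten the change stays at 0.6 kcal/mol or less; 199 pairs can be ranked at B3LYP/def2-SVP, and at B3LYP-D3(BJ)/def2-SVP the ranking is unchanged in 170, reversed in none and lost, as too close, in 29; this pair is one of the pairs counted for the class. For a pair of the class that was not counted, take the difference as it stands at B3LYP/def2-SVP and use that value at B3LYP-D3(BJ)/def2-SVP: eight pairs out of ten stay within 0.6 kcal/mol; of the 199 ranked pairs the ranking survives in 170; single reaction energies are shifted at least twice as much, 5.3 kcal/mol against 0.3 kcal/mol in the median; the counts compare one setting with the other and give no verdict on either level. The rule, applied to this pair, misses by 0.1 kcal/mol, within the 0.6 kcal/mol allowed; the methylthio member stays the lower member, at B3LYP/def2-SVP and at B3LYP-D3(BJ)/def2-SVP.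

How often such an estimate holds was counted on some computed cases of the class; for further cases it may hold less often.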